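Which bonds have to be made and broken in `C/[N:9]=[CH:1]/[CH:4]=[CH:8]\[O:2][C:6](=O)c1ccco1>>C[N:9](/[CH:1]=[CH:4]\[CH:8]=[O:2])[C:6](=O)c1ccco1`, and what is each molecule on the two sides? N9-C6 has to be made and O2-C6 has to be broken. The step drawn here, read from left to right, is a 1,5-shift of an acyl group from oxygen to nitrogen. The left side is one open-chain molecule with a different functional group at each end. One end is an imine, with N9 double-bonded to C1. The other end is an enol ester, in which O2 links the alkene carbon C8 to the acyl carbon C6, and C8 is double-bonded to C4. The right side is again one open-chain molecule, an isomer of the first, with an amide at one end and an aldehyde at the other. N9 is now the amide nitrogen, with three bonds to carbon, and C6 is its carbonyl carbon. O2 is now the aldehyde oxygen on C8. Along the chain between them, N9-C1 drops to a single bond, C1-C4 rises to a double bond, C4-C8 drops to a single bond, and C8-O2 rises to a double bond. Neither molecule bears a formal charge. A methyl group sits on N9, and C8 bears one hydrogen. C6 carries a carbonyl oxygen and a furan ring, bound through the ring carbon next to the ring oxygen. The class is one in which one molecule becomes another; geometries, harmonic frequencies and energies are all computed at B3LYP-D3(BJ)/def2-SVP in the gas phase; the two reaction energies told here are taken between the reactant and the product, each at its lowest located minimum, as the product side's energy less the reactant side's. The electronic reaction energy of this step, -7.5 kcal/mol, becomes -6.6 kcal/mol with zero-point energy: the correction amounts to +0.9 kcal/mol. Zero-point energy is what vibrations hold even at absolute zero; the number of molecules stays the same, so no free motion is traded for vibration: the correction comes from vibrations that have grown stiffer or softer. Whatever the class, over 14,077 computed steps in which one molecule becomes another, the largest with 26 non-hydrogen atoms, the middle one of the corrections is 0.0 kcal/mol; four in five stay between -0.9 kcal/mol and +1.8 kcal/mol; for a step whose class is not counted, that gives: the electronic reaction energy as it stands, margin 1.8 kcal/mol. Counting this class alone, 156 steps give a median correction of +0.8 kcal/mol, four in five between +0.3 kcal/mol and +1.3 kcal/mol; the step told here stands inside that range. To estimate the reaction energy with zero-point energy of a further step of this class, add 0.8 kcal/mol to its electronic reaction energy and allow 0.5 kcal/mol, that range's farthest reach from its median; the two margins come from how far the corrections scatter; the error of the level itself is in neither. This step by the coarser rule: -7.5 kcal/mol unchanged, against -6.6 kcal/mol from the calculation, a gap of 0.9 kcal/mol, inside that rule's margin of 1.8 kcal/mol. By the class's rule the estimate is -7.5 kcal/mol plus 0.8 kcal/mol, or -6.7 kcal/mol: a gap of 0.1 kcal/mol to the computed -6.6 kcal/mol, inside that rule's margin of 0.5 kcal/mol; the nearer estimate is the class's.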